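I look at the drawing: `c1c[n:2][c:6]([N:7]=[N+:9]=[N-:3])cn1>>c1c[n:2]2[n:3][n:9][n:7][c:6]2cn1`. The forecaster thought of a pericyclic closure of the azide onto the adjacent ring nitrogen. I read the atoms for myself. C6 is a ring carbon and carries the azide chain. The chain runs N7, N9, N3. N2 is the ring nitrogen bonded to C6. N2-N3 forms. No bond is marked as breaking. The product has a five-membered ring fused to the six-membered one. The step drawn here, read from left to right, is an azide-tetrazole ring closure.

I take the height next, with no number yet. The forecaster reasoned that the azide would lose its near-linearity as N3 approached N2. The forecaster assumed that the lowest reactant minimum would have the azide turned away from N2. It reasoned, mistakenly, that this would avoid repulsion between lone pairs: turning the azide away in fact sets the in-plane lone pair of N7 alongside that of N2. On the forecaster's premise, rotation into the syn arrangement should then cost something on top of the closure itself. The forecaster argued that an electron-poor ring would make N2 a weaker donor and the closure harder. It expected the stabilisation gained in the fused product to keep the climb in check. From these points the forecaster inferred a single figure for the barrier.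

Now the saddle point. The forecaster expected N2-N3 to stand partway between the nonbonded separation and the final bond. It guessed a length from that. It thought the azide would be clearly bent by then but not completely. The forecaster concluded that the transition state would be central.

I turn to the calculation. The path has a single stage. The saddle point has a single imaginary frequency of 300i cm-1.

I need a convention before any energy. Energies are given in free energy (low modes after Grimme, 1 atm) at B3LYP-D3(BJ)/def2-TZVP//B3LYP-D3(BJ)/def2-SVP in the gas phase, unless something else is named, and a barrier is counted from the reactant at its lowest located minimum.

Media first, then the height. Going from the gas phase to the SMD (solvation model based on density) continuum model of acetonitrile at B3LYP-D3(BJ)/def2-SVP, in electronic energy, lowers the barrier, counted from the reactant at its lowest located minimum, by 2.2 kcal/mol. Going from the gas phase to the SMD (solvation model based on density) continuum model of toluene at B3LYP-D3(BJ)/def2-SVP, in electronic energy, lowers the barrier, counted from the reactant at its lowest located minimum, by 1.4 kcal/mol.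

Now the height itself. Keeping the structures of the saddle point and of the minima on both sides as B3LYP-D3(BJ)/def2-SVP gave them, the barrier in free energy (low modes after Grimme, 1 atm) above the reactant at its lowest located minimum in the gas phase is 21.8 kcal/mol at B3LYP-D3(BJ)/def2-SVP, 21.1 kcal/mol at ωB97M-V/def2-TZVP, 22.1 kcal/mol at ωB97X-D/6-311+G(d,p), 23.2 kcal/mol at ωB97X-D/def2-SVP and 21.4 kcal/mol at B3LYP-D3(BJ)/def2-TZVP. The blind forecast of 23.0 kcal/mol for the barrier in free energy (low modes after Grimme, 1 atm) above the reactant at its lowest located minimum at B3LYP-D3(BJ)/def2-TZVP//B3LYP-D3(BJ)/def2-SVP in the gas phase came out 1.6 kcal/mol too high, which counts as a hit.

I compare the two ends of the step. The closure carries a reaction energy in free energy (low modes after Grimme, 1 atm) between the separate, relaxed molecules of the two sides at B3LYP-D3(BJ)/def2-TZVP//B3LYP-D3(BJ)/def2-SVP in the gas phase that comes to 4.7 kcal/mol.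

Next I measure the forming contact. The optimised structure has N2-N3 measuring 1.94 Å at the transition state. The forecast of 2.05 Å for N2-N3 came out 0.11 Å too long, which counts as a hit. The closed ring has N2-N3 measuring 1.34 Å at the product end of the path.

I need one more convention. The bond orders are of Wiberg's kind, in the IAO basis and the charges are IAO charges, at B3LYP-D3(BJ)/def2-SVP.

How far have the bonds travelled? The saddle point has N2-N3 with a bond order of 0.48 at the transition state, C6-N7 with a bond order of 1.22 and N9-N3 with a bond order of 2.08. N2-N3 stands at 38% of its change in bond order. The blind forecast that the transition state would be central does not hold: the transition state is early.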